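How high is the barrier to turning the amide group of this indole about its carbon-nitrogen bond? The case under discussion is `c1c(c(c(cc1)F)C)C[c:6]1n(-c2cnc(cc2)OC)c2ccccc2[c:1]1[C:5](=[O:7])[N:2]1[CH2:4]CNC[CH2:3]1`. No bond forms or breaks: this is a turn around the carbon-nitrogen bond of a tertiary amide. The indole nitrogen carries a methoxypyridine ring, and the carbonyl carbon C5 hangs from C1 of the indole, with O7 as its oxygen. On one flank of C1 lies the fused benzene ring. On the other lies C6, which bears a benzyl group whose aromatic ring holds a methyl group and a fluorine atom. N2 belongs to a piperazine ring, and its two methylene neighbours, C3 and C4, lead around that ring to a secondary amine opposite N2. The moving part is therefore C5-N2, with the whole piperazine ring swinging about it while the carbonyl stays on the indole. Both geometries and energies come from a neural network potential named OrbMol v2.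

The drawing leaves several matters open. Which of C3 and C4 faces O7 at each end of the motion? Do the two ends differ in energy? How far does C5-N2 stretch on the way up, and how flat does N2 stay? Does the carbonyl keep its attitude to the indole, or does C1-C5 take part?

The shape at the three points comes first. At the outset C4 stands on the side of O7, and at the finish C3 does. The torsion angle O7-C5-N2-C3 runs from about 150° at the outset to 61° at the top and to about 0° at the finish, and the torsion O7-C5-N2-C4 passes from about 0° at the outset to -61° at the top and to about -150° at the finish. At the top C4 and C3 straddle the carbonyl plane and lean toward O7. At the outset C5-N2 is 1.37 Å, at the top 1.44 Å, at the finish 1.37 Å. At the top the angle sum at N2 comes to about 330°; it is 353° at the outset and 353° at the finish. At the outset C5-O7 is 1.23 Å, at the top 1.21 Å, at the finish 1.22 Å. C5-C1 passes from 1.48 Å through 1.46 Å at the top to 1.48 Å. Attention then passes to the indole side of the carbonyl. The departure from flat about C1-C5 is about 40° at the outset, about 5° at the top and about 40° at the finish. A turn about C1-C5 comes with the motion.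

The energies complete the account. The scale is gas-phase electronic energy, from the starting form. The turn about C5-N2 carries a 12.6 kcal/mol barrier. The path was traced from one starting conformer. The end minus the start comes to 0.7 kcal/mol, and the two count as level. C4 and C3 are alike in the drawing, so any gap between the ends comes from the shape of the rest. The potential was fitted to ωB97M-V with def2-TZVPD. The path discussed here takes the piperazine ring through one passage past O7. Just one of the two paths over the top was computed.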